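How high is the barrier for this hydrogen shift on palladium? Here is the step, start to end: `[Pd:3]([Br:2])(<-[P:5](C)(C)c1ccccc1)[CH2:1][CH2:4]c1c(cccc1)C(=O)NNC(c1ccc(cc1)-n1cccc1)=O>>[PdH:3]<-1([Br:2])(<-[CH:4](c2c(C(=O)NNC(c3ccc(-n4cccc4)cc3)=O)cccc2)=[CH2:1]1)<-[P:5](C)(c1ccccc1)C` The step is a beta-hydride elimination at palladium. At the start Pd3 carries dimethylphenylphosphine and bromide. The origin of the coordinates and energies is a neural network potential named OrbMol v2. C1 and C4 make up the alkyl chain on the metal. C4 carries a benzene ring, and the neighbouring ring position holds a hydrazide arm that runs through a second carbonyl to another benzene ring with a pyrrole at its far end. By the drawing, Pd3-H4 forms, and C4-H4 breaks; C4 joins Pd3 as part of the bound alkene. At the start H4 and C4 are held by Pd3 in an agostic contact that is not drawn. At the start C1 stands across Pd3 from P5, at the end the former H4 from Br2; rearranged forms were left out.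

The forecaster had the drawing, the kind of step and a note on the starting form, and no number. It reasoned that the start was already primed, with H4 leaning on the metal, leaving only a short slide from C4 onto Pd3 and no rotation or ligand loss to pay for, and it called for a small barrier. It judged that neutral palladium, made moderately electron-rich by bromide, helped back-donation, and that the strongly donating phosphine opposite C1 weakened Pd3-C1 and favoured the change. H4 was heading for the place opposite bromide, which it thought a comfortable partner for a hydride, while the new alkene landed opposite the phosphine and stayed moderately well held. The aryl ring on C4 promised a conjugated styrene-type alkene and a weaker benzylic C4-H4 bond, and it treated the bulk and weak contacts of the hydrazide arm as roughly cancelling. Still, trading the agostic arrangement for a hydride plus alkene looked mildly uphill to it. With the product only slightly above the start, it placed the saddle fairly late, with Pd3-H4 nearly formed and C4-H4 clearly stretched but not fully broken.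

Now the calculation. OrbMol v2 approximates ωB97M-V/def2-TZVPD; a small network trained at that level on similar steps corrected the electronic energies. Zero-point energy is left out of the electronic energies, and a hydrogen moves in this step. The zero is the starting minimum, in gas-phase electronic energy. The calculation finds a saddle point 1.3 kcal/mol above the start. A single initial conformer underlies the barrier. On the barrier the forecaster offered 5.0 kcal/mol, which is 3.7 kcal/mol too high. The step ends 2.6 kcal/mol below its start. For end minus start the guess stood at 3.0 kcal/mol, 5.6 kcal/mol too high. In one direction, forward or back, the barrier is near the error of the method.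

Next, the atoms around the moving hydrogen. At the outset C4-H4 is 1.21 Å, at the top 1.64 Å. The guess for C4-H4 at the transition state, 1.43 Å, was 0.21 Å too short. Pd3-H4 moves from 1.56 Å at the top to 1.53 Å at the finish. The guess for Pd3-H4 at the saddle point, 1.62 Å, lay 0.06 Å too long.

Then the frame around the metal. Pd3-C4 goes from 2.31 Å at the outset to 2.26 Å at the top. Pd3-C1 comes to 2.12 Å at the top, against 2.01 Å at the outset and 2.28 Å at the finish. C1-C4 measures 1.41 Å at the top, against 1.48 Å at the outset and 1.36 Å at the finish. Pd3-P5 runs from 2.37 Å through 2.31 Å at the top to 2.25 Å. At the top Pd3-Br2 comes to 2.52 Å; it is 2.47 Å at the outset and 2.57 Å at the finish.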